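`C[C:9](O)=[O:8].O=[C:5]([NH2:7])[CH3:3]`

Six atoms, C9, O8, H7, N7, C5 and C3, make up the ring of reacting atoms at the saddle point of the step `C[C:9](O)=[O:8].O=[C:5]([NH2:7])[CH3:3]>>O=[C:5]=[NH:7].C[C:9](O)([OH:8])[CH3:3]`. In this step a carbon-carbon bond forms, a hydrogen-oxygen bond forms, a carbon-carbon bond breaks, a hydrogen-nitrogen bond breaks, a carbon-nitrogen single bond becomes a double bond and a carbon-oxygen double bond becomes a single bond; the steps of its class, steps that start from two molecules, taken from a public data set and computed anew, all share this pattern of bonds between the same elements. The sorting looks at the changing bonds and at which of them share an atom, at nothing beyond in the molecules; the members hold up to 10 non-hydrogen atoms. One reactant is acetic acid: its carbonyl carbon C9 carries a methyl group and a hydroxyl group and is double-bonded to O8, which bears no hydrogen. The other reactant is acetamide: its carbonyl carbon C5 carries the carbonyl oxygen, the amino nitrogen N7 and the methyl carbon C3. N7 bears two hydrogens, of which H7 is one, and C3 bears three hydrogens. No atom of either reactant carries a formal charge. At the amide, C3-C5 breaks, and the methyl group passes to the acid, where C9-C3 forms. N7-H7 breaks, and H7 passes to the carbonyl oxygen of the acid, where O8-H7 forms. C5-N7 rises to a double bond, and C9-O8 drops to a single bond. The new molecules are isocyanic acid, in which C5 has a double bond to its oxygen and one to N7, and N7 bears one hydrogen, and a geminal diol, in which C9 bears two methyl groups and two hydroxyl groups, one of these made up of O8 and H7. The two barriers are taken from the separated molecules; one level serves throughout, B3LYP-D3(BJ)/def2-SVP, for geometries and harmonic frequencies too; free energies are for ideal gases at 1 atm each, 298.15 K; in this class two molecules meet at the saddle point. From electronic to Gibbs free energy a barrier adds three changes: zero-point energy, thermal enthalpy, and entropy times minus the temperature. This step's barrier: 78.2 kcal/mol in electronic energy, 90.9 kcal/mol in free energy; the correction is +12.7 kcal/mol. The entropy term alone comes to +14.8 kcal/mol: at the saddle point two molecules move as one unit, and free motion has turned into vibration. Among 92 steps of this class the correction runs from +9.6 kcal/mol to +12.6 kcal/mol in four cases of five, with +11.3 kcal/mol as its median; the step told here lies over that range. The rule to carry over: electronic barrier plus 11.3 kcal/mol gives the barrier in free energy, within 1.7 kcal/mol for at least four in five counted steps. Checked on this step itself: 89.5 kcal/mol from the rule, 90.9 kcal/mol from the calculation, a distance of 1.4 kcal/mol, inside the margin; the margin is the greater distance from the median to an end of the range, so a step past the end nearer the median may still fall inside it.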